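Notes to self on a blind forecast and how it compares with the numbers. What the forecaster could see: the reactant `C[N:8](O)[C@@H:7](C)[O:4][CH3:5]`, the two products `C[CH:7]=[O:4]` and `C[N:8](O)[CH3:5]`, the list of bonds that change, the level and the medium. What it could not see: any number of the calculation.

The drawn structures say this much. C5 is the methyl carbon on O4, O4 is bonded to C7, and C7 is bonded to N8. Between reactant and products, C5-O4 breaks, C5-N8 forms and C7-N8 breaks. C7-O4 rises to a double bond, which gives the aldehyde. The reacting atoms C5, O4, C7 and N8 make a ring of four atoms at the saddle point.

Now the forecaster's reasoning. The forecaster reasoned that moving a saturated carbon inside a ring of four atoms should be intrinsically costly. It reasoned that the methyl carbon could not be attacked from the back while it stayed in such a small ring. The forecaster thought that the lone pair on nitrogen would help a bit, and that the hydroxyl group on nitrogen would make it a weaker nucleophile. It reasoned that none of this would remove the basic cost, so the barrier guess should be read against that background. On geometry, the forecaster pictured the methyl carbon held between oxygen and nitrogen with both partial bonds stretched. It expected the forming bond to nitrogen to be slightly longer than the breaking bond to oxygen, since it thought that the new bond would be less developed than the old one was broken. The forecaster judged that bond-order gain and loss would be comparable, so it expected a central transition state.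

Next, the calculation, geometry before energies. The saddle point shows 2.12 Å for C5-N8 and 2.15 Å for C5-O4 and 1.50 Å for C7-N8 at the transition state. For what follows, charges are IAO charges and bond orders are Wiberg bond orders in the IAO basis, at B3LYP-D3(BJ)/def2-SVP on the data set's geometries. On how far each bond has come: C5-N8 has made 42% of its change in bond order at the transition state, and C5-O4 has made 56% of its change in bond order. The third bond is a separate matter: C7-N8 has made 11% of its change in bond order. The calculation gives a bond order of 0.88 for C7-N8 and a bond order of 1.12 for C7-O4. Over the whole set, on average the three forming and breaking bonds stand at 37% of their change in bond order, and the calculation gives a synchronicity of 0.66 at the transition state.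

For the energies, the convention: the level is B3LYP-D3/TZVP in the gas phase and the energies are given in electronic energy, unless something else is named; a barrier is counted from the reactant as the data set optimised it on its own. The energies are the RGD1 data set's own, at B3LYP-D3/TZVP; the set assigned the saddle point to this reaction with a trained classifier and reports no path followed from it at a DFT level; bond orders and charges are ours, at B3LYP-D3(BJ)/def2-SVP on the data set's geometries. The calculation gives a 62.6 kcal/mol barrier in electronic energy at B3LYP-D3/TZVP in the gas phase (above the reactant as the data set optimised it on its own). Between the two sides it gives a reaction energy of 4.2 kcal/mol in electronic energy at B3LYP-D3/TZVP in the gas phase (between the molecules of the two sides, each as the data set optimised it on its own). For the back reaction it gives a reverse barrier of 58.4 kcal/mol in electronic energy at B3LYP-D3/TZVP in the gas phase (above the separate products, each as the data set optimised it on its own).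

Verdicts, item by item. On the height of the climb: the blind forecast of 48.0 kcal/mol for the barrier in electronic energy at B3LYP-D3/TZVP in the gas phase (above the reactant as the data set optimised it on its own) came out 14.6 kcal/mol too low. On the bond to nitrogen: the blind forecast of 2.05 Å for C5-N8 at the transition state came out 0.07 Å too short, which counts as a hit. On the bond to oxygen: the forecast of 1.95 Å for C5-O4 came out 0.20 Å too short. On where the saddle point stands: the blind forecast that the transition state would be central does not hold: the transition state is early.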